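The groups on the ring can be read straight off the drawing: `C[Si](C)(C)[C@H:9]1[C:3](=O)[CH:1]=[C:6]1C(F)(F)F>>C[Si](C)(C)/[CH:9]=[C:6](/C(F)(F)F)[CH:1]=[C:3]=O`. The starting material has a four-membered ring of carbon atoms. C9 carries the trimethylsilyl group and one hydrogen. C6, next to it, carries the trifluoromethyl group. C3 is the carbonyl carbon, and C1 holds the other ring hydrogen. Reading across the arrow, C3-C9 breaks and the ring is gone. C3-C1 rises to a double bond, C6-C9 rises to a double bond, and C1-C6 drops to a single bond. In the product the silyl group still sits on C9, the trifluoromethyl group still sits on C6, and C3 keeps its oxygen.

As drawn, from left to right, this step is an electrocyclic ring opening of a cyclobutenone to a vinylketene.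

How high is the barrier, then, and which number do we mean by that word? One saddle point can be quoted as several numbers, all of them correct. How far apart do they lie for this molecule, and where does the step end?

I start with the plainest bookkeeping. The level is ωB97M-V/def2-TZVP//B3LYP-D3(BJ)/def2-SVP in the gas phase and the energies are given in electronic energy, unless something else is named; a barrier is counted from the minimum at the reactant end of the path. The saddle point stands at a 24.9 kcal/mol barrier at ωB97M-V/def2-TZVP//B3LYP-D3(BJ)/def2-SVP in the gas phase, in electronic energy, above the minimum at the reactant end of the path.

Next comes the zero-point motion of the molecule, and the step shows a 23.4 kcal/mol barrier at ωB97M-V/def2-TZVP//B3LYP-D3(BJ)/def2-SVP in the gas phase, in electronic energy with zero-point energy, above the minimum at the reactant end of the path.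

The enthalpy of activation is the heat taken up per mole, at constant pressure, in going from the starting molecule to the transition state. For this ring opening the calculation has a 23.4 kcal/mol barrier at ωB97M-V/def2-TZVP//B3LYP-D3(BJ)/def2-SVP in the gas phase, in enthalpy, above the minimum at the reactant end of the path.

Free energy comes next, and the step shows a 22.8 kcal/mol barrier at ωB97M-V/def2-TZVP//B3LYP-D3(BJ)/def2-SVP in the gas phase, in free energy (harmonic, 1 atm), above the minimum at the reactant end of the path. The low modes can be handled another way, and that treatment gives a 23.2 kcal/mol barrier at ωB97M-V/def2-TZVP//B3LYP-D3(BJ)/def2-SVP in the gas phase, in free energy (low modes after Grimme, 1 atm), above the minimum at the reactant end of the path.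

The last switch is the standard state. The harmonic treatment now brings a 22.8 kcal/mol barrier at ωB97M-V/def2-TZVP//B3LYP-D3(BJ)/def2-SVP in the gas phase, in free energy (harmonic, 1 M), above the minimum at the reactant end of the path. The other treatment of the low modes brings a 23.2 kcal/mol barrier at ωB97M-V/def2-TZVP//B3LYP-D3(BJ)/def2-SVP in the gas phase, in free energy (low modes after Grimme, 1 M), above the minimum at the reactant end of the path.

That leaves where the step leads, the open-chain product.

The ring opening has a -1.5 kcal/mol reaction energy at ωB97M-V/def2-TZVP//B3LYP-D3(BJ)/def2-SVP in the gas phase, in electronic energy, between the minima at the two ends of the path.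

The step also has a -2.9 kcal/mol reaction energy at B3LYP-D3(BJ)/def2-SVP in the gas phase, in electronic energy, between the minima at the two ends of the path.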